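`Cl[C:5]#[N+:6][O-:2].CC(=O)O[C:1]1=[CH:8]CCCC1`

Two bonds to make, C5-C8 and O2-C1, and none to break outright: `Cl[C:5]#[N+:6][O-:2].CC(=O)O[C:1]1=[CH:8]CCCC1>>CC(=O)O[C@:1]12CCCC[C@H:8]1[C:5](Cl)=[N:6][O:2]2`. Two drawn multiple bonds change as well: C5-N6 drops to a double bond and C8-C1 drops to a single bond.

Now the partners, atom by atom. The nitrile oxide `[O-:2][N+:6]#[C:5]Cl` is a short chain: chlorine on C5, a triple bond from C5 to N6, then O2, with a formal plus on N6 and a formal minus on O2. The other partner, `CC(=O)O[C:1]1=[CH:8]CCCC1`, is a six-membered carbon ring with one double bond, C8-C1. C1 carries the acetoxy group through its ester oxygen, C8 carries one hydrogen, and four methylene groups complete the ring.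

So the chain offers two ends, C5 and O2, and the ring alkene offers two ends, C8 and C1. The drawn product fixes the pairing: the carbon end of the chain goes to C8, the hydrogen-bearing alkene carbon, and the oxygen end goes to C1, the acetoxy-bearing one. At the saddle point the reacting atoms C1, C8, C5, N6 and O2 form a ring of five atoms.

Note what the product `CC(=O)O[C@:1]12CCCC[C@H:8]1[C:5](Cl)=[N:6][O:2]2` looks like as drawn. A five-membered ring made of O2, N6, C5, C8 and C1 shares the C8-C1 edge with the six-membered carbon ring. C1 now has four single bonds: to O2, the acetoxy oxygen, C8 and a ring methylene. C8 keeps its hydrogen and C5 keeps its chlorine. The formal charges on N6 and O2 are gone, and C1 and C8 are drawn as stereocentres.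

How high is the saddle point between these two ends?

No structure was relaxed in a solvent: each number there rests on single points at the gas-phase geometries and is set against the gas phase; energies are electronic, at B3LYP-D3(BJ)/def2-SVP, the barrier counted from the complex of the two partners; 0.5 kcal/mol or less counts as about the same. For this ring closure the calculation gives a barrier of 12.6 kcal/mol in the gas phase. For acetonitrile, the conductor-like model raises the barrier by 0.1 kcal/mol; SMD lowers it by 0.3 kcal/mol: both count as about the same as in the gas phase. For toluene, the conductor-like model raises the barrier by 0.1 kcal/mol; SMD leaves it unchanged to the tenth of a kcal/mol: both count as about the same as in the gas phase. In the conductor-like model the barrier comes out about the same in acetonitrile and in toluene: 0.0 kcal/mol apart. By charge is meant the IAO charge. The labelled atoms are C1 and C8 of the ring alkene and C5, N6 and O2 of the nitrile oxide: at them C5-C8 and O2-C1 form, C5-N6 drops to a double bond, C8-C1 drops to a single bond, and O2-N6 is drawn single on both sides. At the transition state the labelled atoms bear 0.13 e less charge, signs aside, than at the reactant end of the path. Take 100 steps computed alike whose labelled atoms bear over 0.10 e less charge, signs aside, at the transition state: acetonitrile in the conductor-like model lowers the barrier in 31 of them, leaves it about the same in 35 and raises it in 34; this step is among the 35 with about the same barrier; in SMD acetonitrile leaves this step's barrier about the same.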